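In the reaction as drawn, `CS[C:3](=[S:2])[O:1][C@@:5]1(C(C)=O)CCCC[CH2:9]1>>CS[C:3]([SH:2])=[O:1].CC(=O)[C:5]1=[CH:9]CCCC1`, an acetyl group and O1 sit on C5, a carbon of a saturated ring of six carbons, and the neighbouring ring methylene C9 carries H9. The step drawn here, read from left to right, is a Chugaev elimination.

The reactant `CS[C:3](=[S:2])[O:1][C:5]1(C(C)=O)CCCC[CH2:9]1` links C5 through O1 to C3. C3 bears three groups: O1, S2 by a double bond, and a methylthio group. C5 bears no hydrogen: its four neighbours are O1, the carbonyl carbon of the acetyl group, C9 and a further ring methylene. C9 carries a second hydrogen besides H9. S2 is bonded to C3 alone. The atoms H9, C9, C5, O1, C3 and S2 make up one unbranched chain of bonds within the larger structure, with H9 and S2 at its two ends.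

Two bonds break, H9-C9 and C5-O1, and one forms, H9-S2. In the same step, C9-C5 rises to a double bond, O1-C3 rises to a double bond, and C3-S2 drops to a single bond. At the saddle point these six reacting atoms form a ring.

Two molecules result. New in `CS[C:3](=[O:1])[SH:2]` are the thiol group at S2, which bears the former H9, and the carbonyl group at C3, with the methylthio group still in place. New in `CC(=O)[C:5]1=[CH:9]CCCC1` is the ring double bond between C5 and C9, with the acetyl group still on C5 and one hydrogen on C9.

In this class one molecule passes through the saddle point; level, geometries and harmonic frequencies: B3LYP-D3(BJ)/def2-SVP, gas phase; both barriers count from the reactant at its lowest located minimum. Zero-point energy is what a molecule's vibrations keep at absolute zero; a barrier takes in its change from starting point to saddle point. A correction of -3.2 kcal/mol leads from 23.5 kcal/mol in electronic energy to 20.3 kcal/mol with zero-point energy. In the 109 reactions counted for this class the median correction is -4.5 kcal/mol, four in five from -5.2 kcal/mol to -3.6 kcal/mol. A margin of 0.9 kcal/mol around the electronic barrier less 4.5 kcal/mol took in at least four in five of these reactions: keep it for a further reaction. Here: 23.5 kcal/mol less 4.5 kcal/mol leaves 19.0 kcal/mol, against 20.3 kcal/mol computed: 1.3 kcal/mol apart, outside the margin.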